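How far along its path does the saddle point of the following step lie, and where does that stand among the steps of its class?

In `COB(OC)[C@@H]1[C@@H](C)[C@H:9]2[CH:4]=[CH:1][C@@H:6]1[C:5](=O)[O:3]2>>O=[C:5]=[O:3].COB(OC)[C@@H]1[C@@H](C)[CH:9]=[CH:4][CH:1]=[CH:6]1`, a methyl group sits on the ring carbon next to C9, and a dimethoxyboryl group sits on the ring carbon next to C6. These two substituted carbons are bonded to each other. C9 and C6 carry one hydrogen each, and so do C4 and C1, which are joined by a double bond. C5 carries a doubly bonded oxygen and a single bond to O3. As drawn, from left to right, this step is a retro-Diels-Alder loss of carbon dioxide from the bicyclic adduct of a 2-pyrone and an alkene.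

The reactant `COB(OC)[C@@H]1[C@@H](C)[C@H:9]2[CH:4]=[CH:1][C@@H:6]1[C:5](=O)[O:3]2` has two bridgehead carbons, C9 and C6, linked by three bridges of two atoms each: C4 and C1 with their double bond, O3 and C5 of the cyclic ester, and the two carbons that bear the methyl and dimethoxyboryl groups. Any two of the bridges make a six-membered ring with the bridgeheads.

Two bonds break: C6-C5 and C9-O3. The drawing shows no bond between atoms that were apart in the reactant. O3-C5 rises to a double bond, which gives the carbon dioxide `O=C=O`. In the carbon ring, C1-C4 drops to a single bond, C6-C1 rises to a double bond and C4-C9 rises to a double bond. The second product `COB(OC)[C@H]1C=CC=C[C@@H]1C` is a six-membered carbon ring with two double bonds.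

Atom by atom, C6 starts with bonds to C1, C5, the boron-bearing carbon and its hydrogen, and it ends with a double bond to C1, a single bond to the boron-bearing carbon and the same hydrogen. C9 starts with bonds to O3, C4, the methyl-bearing carbon and its hydrogen, and it ends with a double bond to C4, a single bond to the methyl-bearing carbon and the same hydrogen. C5 starts bonded to C6, O3 and the carbonyl oxygen, and it ends with two double bonds to oxygen. O3 goes from single bonds to C9 and C5 to one double bond to C5. The methyl group and the dimethoxyboryl group stay on their carbons, and all species are neutral as drawn.

At B3LYP-D3(BJ)/def2-SVP in the gas phase: electronic energies, counted from the minimum at the reactant end of the path; a bond's progress is the share made of its change in Wiberg bond order between the path's two ends. The step has a barrier of 31.2 kcal/mol and a reaction energy of -8.7 kcal/mol. The saddle point in numbers: C6-C5 1.77 Å (bond order 0.61) and C9-O3 2.23 Å (bond order 0.25). At the saddle point the two breaking bonds have come 54% of their way on the mean; its class, 246 steps computed alike, has a median of 54%, with eight of ten from 53% to 55%: this step lies at that median. Of these steps the half with a reaction energy of -9.5 kcal/mol or under has its saddle points at a median of 54%, the other half at 54%: within a point of each other: in this class the two halves do not part; this step is of the less downhill half. From class to class: of the 167 classes computed alike, the third whose median reaction energies are the most downhill (-107.9 kcal/mol to -35.0 kcal/mol) has its classes' saddle points at a median of 26%, the middle third 39%, the third at the uphill end (-7.8 kcal/mol to +38.4 kcal/mol) 51%; this step's class, at -9.5 kcal/mol, is of the middle third; for related steps textbooks know this direction, the more downhill the earlier the saddle point, as the Hammond postulate. Of every 100 steps of this step's class 0 have the bond in C6-C5's place further along at the saddle point, 100 the one in C9-O3's place, and in 0 the two are level or no call can be made; in this step C9-O3 is the further along. A next step of this step's class has one point to allow for around the class's median: eight of ten or more of its steps keep within that.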